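`Clc1ccc(/[CH:6]=[S+:2]/[O-:4])cc1.c1coc([C:5]#[CH:3])c1>>Clc1ccc([C@@H:6]2[S:2][O:4][CH:3]=[C:5]2c2ccco2)cc1`

`Clc1ccc(/[CH:6]=[S+:2]/[O-:4])cc1.FC(F)(F)[C:5]#[CH:3]>>FC(F)(F)[C:5]1=[CH:3][O:4][S:2][C@@H:6]1c1ccc(Cl)cc1`

Taken from left to right as drawn, the one reaction is a 1,3-dipolar cycloaddition of a sulfine (a thiocarbonyl oxide) to an alkyne and so is the other.

Both the 2-furyl member and the trifluoromethyl member have the same sulfine on the left-hand side, `[O-:4]/[S+:2]=[CH:6]/c1ccc(Cl)cc1`, in which C6 bears a hydrogen and a para-chlorophenyl ring and is double-bonded to S2, and S2 carries O4, with a formal positive charge on S2 and a formal negative charge on O4. Beside it stands a terminal alkyne, `[CH:3]#[C:5]c1ccco1` in the 2-furyl member and `[CH:3]#[C:5]C(F)(F)F` in the trifluoromethyl member, with C3 as the end of the triple bond that bears hydrogen and C5 as the substituted end. The right-hand side is a single molecule, `Clc1ccc([C@@H:6]2[S:2][O:4][CH:3]=[C:5]2c2ccco2)cc1` in the 2-furyl member and `FC(F)(F)[C:5]1=[CH:3][O:4][S:2][C@@H:6]1c1ccc(Cl)cc1` in the trifluoromethyl member, built on a five-membered ring of C6, S2, O4, C3 and C5. Two new bonds stand in that ring: C6-C5 forms and O4-C3 forms. The C6-S2 double bond drops to a single bond, and the C5-C3 triple bond becomes a double bond. Neither formal charge remains on the right-hand side. The one group changed is the group on C5: a 2-furyl ring, attached through a ring carbon next to its oxygen, in the 2-furyl member, and a trifluoromethyl group in the trifluoromethyl member. On the left-hand side that group sits directly on C5, an atom whose bonds change; on the right-hand side it sits on C5 as a ring carbon bonded to C6 and C3, with S2 and O4 further off.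

The reaction energies compared are electronic ones, from the single level B3LYP-D3(BJ)/def2-SVP; right-hand side less left-hand side, taken between the separate, relaxed molecules of the two sides: that is either member's reaction energy; reaction energies are ranked with their signs, the more negative being the lower, and not ranked at 1.0 kcal/mol or less apart; the same structures, those optimised in the gas phase, are used in both media. The 2-furyl member has a reaction energy of -64.8 kcal/mol in the gas phase, the trifluoromethyl member one of -70.0 kcal/mol; the trifluoromethyl member's reaction energy is the lower of the two, by 5.2 kcal/mol. The reaction energies in a conductor-like polarizable continuum model of toluene are -62.3 kcal/mol (the 2-furyl member) and -68.0 kcal/mol (the trifluoromethyl member): the trifluoromethyl member is lower in reaction energy by 5.7 kcal/mol. Subtracting the 2-furyl member's reaction energy from the trifluoromethyl member's gives the energy of a formal exchange: the trifluoromethyl member's reaction forwards, the 2-furyl member's backwards. The shifts from the gas phase to the conductor-like model of toluene are +2.5 kcal/mol (the 2-furyl member) and +2.0 kcal/mol (the trifluoromethyl member); that takes the difference from -5.2 kcal/mol to -5.7 kcal/mol: a change of 0.5 kcal/mol. For this class the count runs over 566 pairs, which draw on 461 reactions: this change of medium shifts a reaction energy by 2.5 kcal/mol and the difference within a pair by 0.3 kcal/mol, median sizes; in eight pairs out of ten the difference changes by at most 0.5 kcal/mol; 435 pairs can be ranked in the gas phase, and in the conductor-like model of toluene the ranking is unchanged in 422, reversed in none and lost, as too close, in 13; that count includes this pair. If the pair is a new one of this class, take the difference as it stands in the gas phase and use that value in the conductor-like model of toluene: eight pairs out of ten stay within 0.5 kcal/mol; of the 435 ranked pairs the ranking survives in 422; for a single reaction energy the median shift is 2.5 kcal/mol, two times the difference's 0.3 kcal/mol or more; whether the continuum model is right in itself, these counts do not say. For this pair the rule is off by 0.5 kcal/mol, a miss within the 0.5 kcal/mol that covers eight pairs in ten; the ranking is the same both times: the trifluoromethyl member lies lower in the gas phase and in the conductor-like model of toluene.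

How often such an estimate holds was counted on some computed cases of the class; for further cases it may hold less often.

A basis as small as def2-SVP describes oxidised sulfur poorly. The gas-phase reaction energies are better taken from ωB97M-V/def2-TZVP, which on the same geometries gives -55.0 kcal/mol for the 2-furyl member and -59.5 kcal/mol for the trifluoromethyl member.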